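`C[B:2](C)[CH2:5][C:7](C(F)(F)F)=[O:4]`

B2-O4 has to be made and B2-C5 has to be broken in this reaction: `C[B:2](C)[CH2:5][C:7](C(F)(F)F)=[O:4]>>C[B:2](C)[O:4][C:7](C(F)(F)F)=[CH2:5]`. The step drawn here, read from left to right, is a 1,3-shift of boron from carbon to oxygen in an alpha-boryl ketone.

Start with the reactant, `C[B:2](C)[CH2:5][C:7](=[O:4])C(F)(F)F`, and read along its chain. B2 is a three-coordinate boron: it carries two methyl groups, and its third bond goes to C5. C5 is a methylene carbon with two hydrogens, and it stands between B2 and C7. C7 is the carbonyl carbon of the ketone. It is joined to C5, to the carbon of a trifluoromethyl group, and by a double bond to O4. O4 is bonded to C7 alone and ends the chain. B2 and O4 share no bond in the reactant; the link between them runs through C5 and C7. Both sides of the arrow hold the same atoms, and neither side carries a ring or a formal charge.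

Four bonds change among these four atoms. B2-O4 forms. B2-C5 breaks. C5-C7 rises to a double bond. C7-O4 drops to a single bond. The two methyl groups stay on B2, the trifluoromethyl group stays on C7, and boron has three bonds on both sides. What is new in the product, `[CH2:5]=[C:7]([O:4][B:2](C)C)C(F)(F)F`, is the boron-oxygen bond and the carbon-carbon double bond: O4 now bridges B2 and C7, and C5 is a terminal methylene carbon.

Gas phase, electronic energies, barriers from the reactant at its lowest located minimum; the geometries come from B3LYP-D3(BJ)/def2-SVP. This step's barrier is 16.6 kcal/mol at B3LYP-D3(BJ)/def2-SVP and 15.5 kcal/mol at ωB97M-V/def2-TZVP: it moves by -1.1 kcal/mol. In its class, 50 steps computed alike, the same change comes to -1.9 kcal/mol in the median and to between -2.9 kcal/mol and -0.8 kcal/mol in eight of ten: this step lies inside that span. Add the class's median to a barrier at B3LYP-D3(BJ)/def2-SVP: in eight of ten or more of these steps the sum lay within 1.1 kcal/mol of the barrier at ωB97M-V/def2-TZVP; on a next step of the class allow for as much. This step's own sum, 14.7 kcal/mol, misses its barrier at ωB97M-V/def2-TZVP by 0.8 kcal/mol: within the allowance; with nothing added the two barriers lie 1.1 kcal/mol apart; this step is one of the 50 steps counted.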